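The hydrogen member: `[CH2:7]=[CH:5][CH:9]=[CH2:8].C1CC1[CH:3]=[O:2]>>C1CC1[C@@H:3]1[CH2:7][CH:5]=[CH:9][CH2:8][O:2]1`. The nitro member: `O=[N+]([O-])/[CH:8]=[CH:9]/[CH:5]=[CH2:7].C1CC1[CH:3]=[O:2]>>O=[N+]([O-])[C@H:8]1[CH:9]=[CH:5][CH2:7][C@@H:3](C2CC2)[O:2]1`.

The two reactions shown share their class: either one, taken from left to right as drawn, is a hetero-Diels-Alder reaction of a diene with a heterodienophile.

The single change between the two: the nitro member carries a nitro group on C8 where the hydrogen member carries a hydrogen atom. On each left-hand side stand two molecules. One is an open four-carbon diene, the chain C7, C5, C9, C8, with double bonds C7-C5 and C9-C8. The other is an aldehyde: C3 double-bonded to O2, with a cyclopropyl ring on C3. On each right-hand side stands one molecule, a six-membered ring of O2, C3, C7, C5, C9 and C8, with the cyclopropyl ring as a substituent at C3. The bond changes are the same in both members. Two bonds form: C7-C3 and C8-O2. C7-C5 drops to a single bond, C9-C8 drops to a single bond, and C3-O2 drops to a single bond. C5-C9 rises to a double bond. The nitro group sits directly on an atom whose bonds change. On the left-hand side, C8 is the diene's end carbon, double-bonded to C9. On the right-hand side, C8 is a ring carbon bonded to O2 and to C9.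

The four reaction energies are electronic energies, computed for the gas phase; lower means further towards the negative; at 1.0 kcal/mol or less apart, two reaction energies are too close to call; both reaction energies are defined alike: the difference between the separate, relaxed molecules of the two sides, with the left-hand side subtracted; the structures of reactants and products were optimised once, at B3LYP-D3(BJ)/def2-SVP, and both levels use them.

The hydrogen member has a reaction energy of -24.2 kcal/mol at M06-2X/def2-TZVP, the nitro member one of -25.6 kcal/mol: a difference of 1.4 kcal/mol, and the nitro member lies lower.

At ωB97M-V/def2-TZVP the hydrogen member shows a reaction energy of -24.1 kcal/mol, the nitro member one of -25.9 kcal/mol; the difference comes to 1.8 kcal/mol, and the lower value belongs to the nitro member.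

Subtracting the hydrogen member's reaction energy from the nitro member's gives the energy of a formal exchange: the nitro member's reaction forwards, the hydrogen member's backwards.

The hydrogen member's reaction energy shifts by +0.1 kcal/mol between M06-2X/def2-TZVP and ωB97M-V/def2-TZVP; the nitro member's shifts by -0.3 kcal/mol; with its sign, the difference is -1.4 kcal/mol before and -1.8 kcal/mol after the change, 0.4 kcal/mol apart.

For 527 pairs from 530 reactions of the class, a reaction energy shifts by 0.7 kcal/mol in the median, a difference by 0.2 kcal/mol (sizes only); eight in ten differences change by 0.5 kcal/mol at most; a lower member is named at M06-2X/def2-TZVP in 373 pairs; at ωB97M-V/def2-TZVP that member stays lower in 354, gives way in none, and the call is too close in 19; this pair is part of that count.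

For one more pair from the class, carry the difference at M06-2X/def2-TZVP over unchanged; eight times out of ten the difference at ωB97M-V/def2-TZVP lies within 0.5 kcal/mol of that; of the 373 ranked pairs the ranking survives in 354; one reaction energy alone shifts by 0.7 kcal/mol in the median, at least double the 0.2 kcal/mol of a difference; what is measured is the change of level, not the error of either level.

In this pair the difference changes by 0.4 kcal/mol, within the rule's 0.5 kcal/mol; and the nitro member keeps the lower reaction energy from M06-2X/def2-TZVP to ωB97M-V/def2-TZVP.

How often such an estimate holds was counted on some computed cases of the class; for further cases it may hold less often.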